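`C[N-:5][N+:9]#[C:6]C(F)(F)F.C[C:4](c1cccs1)=[O:7]`

Two bonds have to be made, C6-O7 and N5-C4, and you can read both off the reaction as drawn: `C[N-:5][N+:9]#[C:6]C(F)(F)F.C[C:4](c1cccs1)=[O:7]>>C[N:5]1[N:9]=[C:6](C(F)(F)F)[O:7][C@@:4]1(C)c1cccs1`. As drawn, from left to right, this step is a 1,3-dipolar cycloaddition of a nitrile imine to a carbonyl group. What are the two molecules? On the left stands the nitrile imine `C[N-:5][N+:9]#[C:6]C(F)(F)F`. Its chain starts at N5, which carries a methyl group and the formal negative charge. It runs on to N9, which carries the formal positive charge, and ends through a triple bond at C6, which bears a trifluoromethyl group. Beside it stands the ketone `C[C:4](c1cccs1)=[O:7]`. Its carbonyl carbon C4 bears a methyl group and a thiophene ring, joined through the ring carbon next to sulfur, and O7 is double-bonded to C4. Does anything have to break? As drawn, no bond is lost altogether: O7-C4 drops to a single bond, and C6-N9 ends up double where it was triple. What is new in the product `C[N:5]1[N:9]=[C:6](C(F)(F)F)[O:7][C@@:4]1(C)c1cccs1`? The two new bonds close a five-membered ring, and the formal charges are gone. C4 is now a stereocentre with four different neighbours: its methyl group, the thiophene ring, O7 and N5. C6 now bears O7 beside its trifluoromethyl group, and you find it double-bonded to N9. Counted from the separated molecules: electronic energies, gas phase, geometries from B3LYP-D3(BJ)/def2-SVP throughout. This step's barrier reads 12.8 kcal/mol at B3LYP/def2-SVP and 4.5 kcal/mol at B3LYP-D3(BJ)/def2-SVP, a move by -8.3 kcal/mol. The median move among 60 steps of its class computed alike is -7.0 kcal/mol; between -8.6 kcal/mol and -4.9 kcal/mol fall eight of ten moves: this step lies inside that span. Take what B3LYP/def2-SVP gives for the barrier of a next step computed alike, add the class's median, and the result estimates the B3LYP-D3(BJ)/def2-SVP barrier within an allowance of 2.1 kcal/mol: the sum lay that near in eight of ten or more of the steps counted. This step's own barriers, 12.8 kcal/mol at B3LYP/def2-SVP and 4.5 kcal/mol at B3LYP-D3(BJ)/def2-SVP, differ by 8.3 kcal/mol; the class's median added gives a sum of 5.8 kcal/mol, 1.3 kcal/mol away: within the allowance. This step belongs to the 60 steps counted.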